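`CO/[CH:5]=[CH:4]/[CH:3]=[CH:8]/C.FC[CH:7]=[O:9]>>CO[C@H:5]1[CH:4]=[CH:3][C@@H:8](C)[O:9][C@H:7]1CF`

`C/[CH:8]=[CH:3]/[CH:4]=[CH:5]/Cl.FC[CH:7]=[O:9]>>C[C@H:8]1[CH:3]=[CH:4][C@@H:5](Cl)[C@@H:7](CF)[O:9]1`

One class holds both reactions shown: taken from left to right as drawn, either one is a hetero-Diels-Alder reaction of a diene with a heterodienophile.

One group separates the two reactions: the methoxy member has a methoxy group on C5 where the chloro member has a chlorine atom. The atom labels are the same in both, and what I say of the bonds goes for both. On the left-hand side of each reaction stand two separate molecules. One is the open-chain diene, with its double bonds at C5-C4 and C3-C8, C5 at one end and C8, bearing a methyl group, at the other. The other is the aldehyde, with its double bond at C7-O9 and a fluoromethyl group on C7. On the right-hand side stands a single molecule, a ring of six atoms: C5, C4, C3, C8, O9 and C7. That side has two bonds the left-hand side lacks: C5-C7 forms and C8-O9 forms. C5-C4, C3-C8 and C7-O9 each drop to a single bond, and C4-C3 rises to a double bond. The changed group stands on C5 on both sides, so it sits directly on an atom whose bonds change: one end of the diene on the left, the ring carbon bonded to C7 on the right.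

Both reaction energies are defined alike: the difference between the separate, relaxed molecules of the two sides, with the left-hand side subtracted; reaction energies are ranked with their signs, the more negative being the lower, and not ranked at 1.0 kcal/mol or less apart; structures are not part of the comparison: reactants and products are those optimised at B3LYP-D3(BJ)/def2-SVP for both levels; what is compared throughout is the electronic reaction energy in the gas phase.

The methoxy member's reaction energy at B3LYP/def2-SVP amounts to -16.4 kcal/mol, the chloro member's to -22.6 kcal/mol; the difference comes to 6.2 kcal/mol, and the lower value belongs to the chloro member.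

The reaction energies at B3LYP-D3(BJ)/def2-SVP are -23.4 kcal/mol (the methoxy member) and -30.3 kcal/mol (the chloro member); the two differ by 6.9 kcal/mol, with the chloro member the lower.

On paper, the chloro member's reaction forwards and the methoxy member's backwards add up to an exchange, whose energy is the chloro member's reaction energy less the methoxy member's.

From B3LYP/def2-SVP to B3LYP-D3(BJ)/def2-SVP, -7.0 kcal/mol is the shift of the methoxy member's reaction energy and -7.7 kcal/mol that of the chloro member's; with its sign, the difference is -6.2 kcal/mol before and -6.9 kcal/mol after the change, 0.7 kcal/mol apart.

For 1,499 counted pairs from 1,358 reactions of the class, 0.4 kcal/mol is the median size of a difference's change, 6.8 kcal/mol that of a reaction energy's shift; in eight pairs out of ten the change is 1.3 kcal/mol or less; 1,148 pairs can be ranked at B3LYP/def2-SVP, and at B3LYP-D3(BJ)/def2-SVP the ranking is unchanged in 1,013, reversed in 6 and lost, as too close, in 129; this pair is one of the pairs counted for the class.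

In the case of one more pair from this class, take the difference at B3LYP-D3(BJ)/def2-SVP to be its value at B3LYP/def2-SVP: within 1.3 kcal/mol of that value eight times out of ten; the ranking is kept in 1,013 of 1,148 ranked pairs; a difference changes by 0.4 kcal/mol in the median, a reaction energy on its own shifts by 6.8 kcal/mol: at least twice as much; what is measured is the change of level, not the error of either level.

This pair: a change of 0.7 kcal/mol in the difference, within the 1.3 kcal/mol that covers eight pairs in ten; the ranking is the same both times: the chloro member lies lower at B3LYP/def2-SVP and at B3LYP-D3(BJ)/def2-SVP.

How often such an estimate holds was counted on some computed cases of the class; for further cases it may hold less often.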